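How far does the barrier of this methoxyfuran and aldehyde step differ from one level of theory to another?

Let us start with the drawing, because everything else hangs on it: `CO[c:8]1[cH:7][cH:4]o[cH:9]1.N#Cc1cccc([CH:1]=[O:2])c1>>CO[C:8]1=[CH:7][C@H:4]2O[C@@H:9]1[O:2][C@H:1]2c1cccc(C#N)c1`. In the furan ring, the ring oxygen links C4 and C9, the two atoms that take up new bonds. C9 sits next to C8, and C8 carries the methoxy group. C4 sits next to C7, which carries a hydrogen. In the aldehyde, C1 is double-bonded to O2 and attached to a benzene ring, and that ring has a cyano group meta to C1. Now compare the two sides of the arrow. C4-C1 forms and C9-O2 forms. C1-O2 drops to a single bond, C7-C8 rises to a double bond, C4-C7 drops to a single bond, and C8-C9 drops to a single bond.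

The step drawn here, read from left to right, is a hetero-Diels-Alder reaction of a diene with a heterodienophile.

At the saddle point the reacting atoms form a ring of six atoms, and the shape is endo. That saddle point and the minima on both sides were optimised at B3LYP-D3(BJ)/def2-SVP, and each other level here is a single point on those geometries. Two questions are open. How high is the barrier, and what does the reaction energy come to? How far does each level differ from the level of the geometry?

Unless something else is named, barriers are counted from the separated molecules and given in electronic energy, in the gas phase, at B3LYP-D3(BJ)/def2-SVP. For this step the calculation gives a barrier of 21.7 kcal/mol in electronic energy above the separated molecules at B3LYP-D3(BJ)/def2-SVP in the gas phase. Beside it stands a reaction energy that comes to 1.3 kcal/mol in electronic energy between the separate, relaxed molecules of the two sides at B3LYP-D3(BJ)/def2-SVP in the gas phase.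

Let us keep the functional and change the basis set, which brings us to B3LYP-D3(BJ)/def2-TZVP. On those geometries the calculation returns a barrier of 24.9 kcal/mol in electronic energy above the separated molecules at B3LYP-D3(BJ)/def2-TZVP//B3LYP-D3(BJ)/def2-SVP in the gas phase. For the two sides of the step it has a reaction energy that comes to 5.3 kcal/mol in electronic energy between the separate, relaxed molecules of the two sides at B3LYP-D3(BJ)/def2-TZVP//B3LYP-D3(BJ)/def2-SVP in the gas phase. With B3LYP-D3(BJ)/def2-SVP as the reference, B3LYP-D3(BJ)/def2-TZVP//B3LYP-D3(BJ)/def2-SVP gives a barrier, counted from the separated molecules, that is 3.2 kcal/mol higher, in electronic energy in the gas phase.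

What of the pair M06-2X/6-31G(d) and M06-2X/def2-TZVP? The first of the pair yields a barrier of 20.8 kcal/mol in electronic energy above the separated molecules at M06-2X/6-31G(d)//B3LYP-D3(BJ)/def2-SVP in the gas phase. Its figure for the two sides is a reaction energy that comes to -6.3 kcal/mol in electronic energy between the separate, relaxed molecules of the two sides at M06-2X/6-31G(d)//B3LYP-D3(BJ)/def2-SVP in the gas phase. With B3LYP-D3(BJ)/def2-SVP as the reference, M06-2X/6-31G(d)//B3LYP-D3(BJ)/def2-SVP moves the barrier, counted from the separated molecules, by no more than 0.9 kcal/mol, in electronic energy in the gas phase: the two values count as about the same. The second of the pair yields a barrier of 24.1 kcal/mol in electronic energy above the separated molecules at M06-2X/def2-TZVP//B3LYP-D3(BJ)/def2-SVP in the gas phase. Its figure for the two sides is a reaction energy that comes to -2.0 kcal/mol in electronic energy between the separate, relaxed molecules of the two sides at M06-2X/def2-TZVP//B3LYP-D3(BJ)/def2-SVP in the gas phase. With B3LYP-D3(BJ)/def2-SVP as the reference, M06-2X/def2-TZVP//B3LYP-D3(BJ)/def2-SVP gives a barrier, counted from the separated molecules, that is 2.4 kcal/mol higher, in electronic energy in the gas phase.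

Two levels remain, and the next is PBE0-D3(BJ)/def2-SVP. On the same geometries we find a barrier of 17.5 kcal/mol in electronic energy above the separated molecules at PBE0-D3(BJ)/def2-SVP//B3LYP-D3(BJ)/def2-SVP in the gas phase. The two sides stand at a reaction energy that comes to -7.1 kcal/mol in electronic energy between the separate, relaxed molecules of the two sides at PBE0-D3(BJ)/def2-SVP//B3LYP-D3(BJ)/def2-SVP in the gas phase. With B3LYP-D3(BJ)/def2-SVP as the reference, PBE0-D3(BJ)/def2-SVP//B3LYP-D3(BJ)/def2-SVP gives a barrier, counted from the separated molecules, that is 4.2 kcal/mol lower, in electronic energy in the gas phase.

That leaves ωB97X-D/def2-SVP. On those geometries we then have a barrier of 22.6 kcal/mol in electronic energy above the separated molecules at ωB97X-D/def2-SVP//B3LYP-D3(BJ)/def2-SVP in the gas phase. For the two sides there is a reaction energy that comes to -3.6 kcal/mol in electronic energy between the separate, relaxed molecules of the two sides at ωB97X-D/def2-SVP//B3LYP-D3(BJ)/def2-SVP in the gas phase. With B3LYP-D3(BJ)/def2-SVP as the reference, ωB97X-D/def2-SVP//B3LYP-D3(BJ)/def2-SVP moves the barrier, counted from the separated molecules, by no more than 0.9 kcal/mol, in electronic energy in the gas phase: the two values count as about the same.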